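Bonds to make and break in `CC(=O)C[C@:9]1([Cl:7])[N:8]=[N:4]1>>CC(=O)C[C:9][Cl:7].[N:8]#[N:4]`: nothing new between atoms as drawn, and C9-N8 and C9-N4 are both gone. As drawn, from left to right, this step is a loss of dinitrogen from a diazirine to a carbene. The reactant, `CC(=O)C[C:9]1([Cl:7])[N:8]=[N:4]1`, holds a three-membered ring of one carbon and two nitrogens. Its ring carbon is C9, bonded to N8 and N4, and those two nitrogens are joined by a drawn double bond. Beyond the ring, C9 carries Cl7 and a methylene carbon, and that methylene is attached to the carbonyl carbon of a methyl ketone. On the product side stand two separate molecules. One is the carbene `CC(=O)C[C:9][Cl:7]`, in which C9 has two bonded neighbours, Cl7 and the methylene carbon. The other is dinitrogen, `[N:8]#[N:4]`, with N8 and N4 joined by a drawn triple bond. The comparison is of electronic energies in the gas phase; by reaction energy is meant the difference between the separate, relaxed molecules of the two sides; only the level of the energy changes: the geometries are those of B3LYP-D3(BJ)/def2-SVP. This step's reaction energy reads 9.6 kcal/mol at B3LYP/def2-SVP and 13.7 kcal/mol at B3LYP-D3(BJ)/def2-SVP: the reaction energy shifts by +4.1 kcal/mol. For this class (107 counted steps), shifts run from +2.5 kcal/mol to +4.5 kcal/mol in eight cases of ten, with a median of +3.3 kcal/mol; this step, one of those counted, lies inside that span. For a further step of this class, add 3.3 kcal/mol to the value at B3LYP/def2-SVP, and the result estimates its reaction energy at B3LYP-D3(BJ)/def2-SVP, usually to within 1.2 kcal/mol, as far as that span reaches from the median; the margin tells how well the one level can stand in for the other in this class, not how accurate either is. For this step the rule yields 9.6 kcal/mol plus 3.3 kcal/mol, that is 12.9 kcal/mol, where B3LYP-D3(BJ)/def2-SVP gives 13.7 kcal/mol; the difference, 0.8 kcal/mol, is inside the margin.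

How often such an estimate holds was counted on some computed cases of the class; for further cases it may hold less often.

This step's reaction energy is better taken from ωB97M-V/def2-TZVP, which on the same geometries gives +7.5 kcal/mol.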